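A: The forecaster reasoned from the two ends of the step before anything else. The step as drawn is `CO[C:8]([CH2:7][CH2:5][C:4](Cl)=[CH2:3])=[CH2:9]>>CO[C:8](=[CH2:7])[CH2:9][CH2:3][C:4](Cl)=[CH2:5]`. As drawn, from left to right, this step is a Cope rearrangement. The molecules on the two sides of this step are the same, though atoms have changed places: the step is degenerate.

B: What did the forecaster make of the two ends?

A: The forecaster reasoned that the step should be thermoneutral, and it expected the transition state to lie midway between reactant and product.

B: Which bonds are in play, as drawn?

A: C5-C7 breaks and C3-C9 forms. C4-C5 and C7-C8 rise to a double bond. C3-C4 and C8-C9 drop to a single bond. The methoxy group stands on C8 and the chlorine on C4, the middle carbons of the two three-carbon units.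

B: And what would those two groups do?

A: The forecaster pictured radical-like character building up on those middle carbons as the two partial bonds shortened. It reasoned that the methoxy group would stabilise that character strongly and the chlorine more weakly. Both groups should draw the transition state tighter than that of the parent diene, and they should lower the barrier below the parent's as well.

B: Would the two partial bonds differ?

A: The forecaster thought the two lengths would be nearly equal. It reasoned that two different substituents should give a slight asymmetry, and it expected the forming bond C3-C9 to be marginally shorter than the breaking bond C5-C7.

B: Now the calculation. What does the saddle point look like?

A: The reacting atoms form a ring of six atoms in a chair, and the saddle point carries a single imaginary frequency of 427i cm-1. The path runs in one stage.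

B: Take the new bond.

A: The path closes with C3-C9 at 1.54 Å at the product end of the path. The optimised structure has C3-C9 at 1.84 Å at the transition state. The forecast of 1.88 Å for C3-C9 is 0.04 Å longer than the calculated value and counts as a hit.

B: And the bond that breaks?

A: The path starts from C5-C7 at 1.54 Å at the reactant end of the path, and the computed saddle point has C5-C7 at 1.77 Å at the transition state. The forecast of 1.91 Å for C5-C7 is 0.14 Å longer than the calculated value and counts as a hit.

B: Side by side?

A: C3-C9 at the transition state, 1.84 Å, is longer than C5-C7, 1.77 Å. The forecaster's guess that C3-C9 would be the shorter of the two does not hold. A word on the next measure: bond orders are Wiberg bond orders in the IAO basis and charges are IAO charges, at B3LYP-D3(BJ)/def2-SVP.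

B: Then how far has each bond come?

A: The calculation has a C3-C9 bond order of 0.63 at the transition state beside a C5-C7 bond order of 0.69. C3-C9 stands at 64% of its change in bond order, and C5-C7 stands at 29% of its change in bond order. On average the two forming and breaking bonds stand at 46% of their change in bond order. The blind forecast that the transition state would be central holds: the saddle point is central.

B: Which bond runs in front?

A: At the transition state, C3-C9 is further along than C5-C7. Along the path C3-C9 changes before C5-C7. The saddle point comes with a synchronicity of 0.63 at the transition state. C3-C9 makes up 67% of the stretching of the two forming and breaking bonds in the imaginary mode, and C5-C7 makes up 33% of the stretching of the two forming and breaking bonds in the imaginary mode.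

B: What of the double bonds?

A: The old double bonds show a C3-C4 bond order of 1.33 at the transition state and a C8-C9 bond order of 1.31. The new ones show a C4-C5 bond order of 1.27 and a C7-C8 bond order of 1.25.

B: And the two carbons that join?

A: For C3 the path starts with a charge of -0.31 e on C3 at the reactant end of the path, and the saddle point has a charge of -0.24 e on C3 at the transition state. For C9 it starts with a charge of -0.35 e on C9 at the reactant end of the path, and the saddle point has a charge of -0.28 e on C9 at the transition state.

B: What remains is the height of the climb.

A: One convention first: unless something else is named, an energy here is an electronic energy at ωB97M-V/def2-TZVP on geometries from B3LYP-D3(BJ)/def2-SVP in the gas phase and a barrier is counted from the reactant at its lowest located minimum. The calculation gives a barrier of 39.7 kcal/mol above the reactant at its lowest located minimum, in electronic energy at ωB97M-V/def2-TZVP//B3LYP-D3(BJ)/def2-SVP in the gas phase. The blind forecast of 27.5 kcal/mol for the barrier in electronic energy above the reactant at its lowest located minimum at ωB97M-V/def2-TZVP//B3LYP-D3(BJ)/def2-SVP in the gas phase lies 12.2 kcal/mol under the calculated value.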